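`[CH2:7]=[CH:8][CH2:5][S:2][CH:1]=[CH2:6]`

The sulfur S2 carries two carbon groups, a vinyl group through C1 and an allyl group through C5, in the step `[CH2:7]=[CH:8][CH2:5][S:2][CH:1]=[CH2:6]>>[CH2:7]([CH:8]=[CH2:5])[CH2:6][CH:1]=[S:2]`. The step drawn here, read from left to right, is a Claisen-type [3,3]-sigmatropic rearrangement of an allyl vinyl or allyl aryl ether, sulfide or amine. On the left stands allyl vinyl sulfide, an open chain with the sulfur inside it and a carbon-carbon double bond on each side of that sulfur: C6-C1 in the vinyl group and C8-C7 in the allyl group. On the right stands a thioaldehyde, an open chain with the sulfur doubly bonded to C1 at one end and a carbon-carbon double bond, C5-C8, at the other. C6-C7 forms, a new carbon-carbon bond between two methylene ends. S2-C5 breaks. C1-S2 rises to a double bond, and C6-C1 drops to a single bond. C5-C8 rises to a double bond, and C8-C7 drops to a single bond. The reacting carbons bear hydrogen and nothing else: one each on C1 and C8, two each on C5, C6 and C7. Both levels are run on one set of geometries, from B3LYP-D3(BJ)/def2-SVP; by reaction energy is meant the difference between the reactant and the product, each at its lowest located minimum; electronic energies in the gas phase are used throughout. From M06-2X/def2-TZVP to ωB97M-V/def2-TZVP this step's reaction energy goes from -0.7 kcal/mol to -1.6 kcal/mol: a shift of -0.9 kcal/mol. In this class, with 2,197 steps counted, the shift has a median of -2.6 kcal/mol, eight of ten from -3.4 kcal/mol to -1.4 kcal/mol; this step is among those counted and lies over that span. For a further step in this class, the class's rule gives its reaction energy at ωB97M-V/def2-TZVP as the one at M06-2X/def2-TZVP less 2.6 kcal/mol; the margin is 1.2 kcal/mol, as far as that span reaches from the median; such a margin covers the move from one level to the other and says nothing of the error left at the second. On this step: -0.7 kcal/mol less 2.6 kcal/mol gives -3.3 kcal/mol, against -1.6 kcal/mol at ωB97M-V/def2-TZVP; the difference, 1.7 kcal/mol, is outside the margin.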